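The forecaster had only the drawing to go on: the structures, the bonds that change, the level and the medium, and no number from the calculation. The drawing is this: `c1ccc([N-:2][N+:1]#[CH:4])cc1.CCC[CH:5]=[CH2:3]>>CCC[C@H:5]1[N:2](c2ccccc2)[N:1]=[CH:4][CH2:3]1`. As drawn, from left to right, this step is a 1,3-dipolar cycloaddition of a nitrile imine to an alkene. Partner A is `[CH:4]#[N+:1][N-:2]c1ccccc1`, which bears N1, N2 and C4, and partner B is `[CH2:3]=[CH:5]CCC`, which bears C3 and C5.

Reading it as a working chemist would, partner A has a phenyl group on N2, N1 is bonded to both N2 and C4, and C4 carries one hydrogen. It is drawn with a positive charge on N1 and a negative charge on N2. Partner B is a terminal alkene: C3 is its methylene end and C5 carries the propyl group. Two bonds form, C4-C3 and N2-C5, and they close a five-membered ring of C3, C4, C5, N1 and N2. In the product C4-N1 is drawn as a double bond and C3-C5 as a single bond, and the propyl-bearing C5 stands next to the phenyl-bearing N2.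

What could one say from that alone? The forecaster reasoned that the phenyl group on N2 should temper the dipole somewhat. It reasoned that a dipole with only hydrogen on C4 should stay a reactive one. The forecaster judged partner B an ordinary alkene, and it guessed a barrier from that pairing. The forecaster reasoned that the two ends of partner A would differ strongly in character. It expected C4-C3 to develop faster than N2-C5. It also expected the phenyl and propyl groups to hold back the nitrogen end. The forecaster guessed a distance for each forming bond at the transition state, with N2-C5 the longer of the two. The forecaster reasoned that this addition should release a lot of energy. That release should place the transition state early, with both new bonds still long.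

Now to the calculation, and first to the shape of the path. The path has a single stage. Start from the finished bonds: the path closes with C4-C3 at 1.51 Å at the product end of the path and N2-C5 at 1.48 Å. Then back to the saddle point and its two open ends. At the carbon end, the optimised structure has C4-C3 at 2.30 Å at the transition state. The forecast of 2.20 Å for C4-C3 came out 0.10 Å too short, which counts as a hit. The nitrogen end shows N2-C5 at 2.56 Å. The forecast of 2.45 Å for N2-C5 came out 0.11 Å too short, which counts as a hit.

Distances are one thing, but a chemist also wants to know how much of each bond exists at that point. Charges are IAO charges and bond orders are Wiberg bond orders in the IAO basis, at B3LYP-D3(BJ)/def2-SVP. The two forming bonds stand at a bond order of 0.26 for C4-C3 at the transition state and a bond order of 0.16 for N2-C5. The bonds that the partners bring along show a bond order of 2.14 for C4-N1, a bond order of 1.70 for C3-C5 and a bond order of 1.41 for N1-N2. How far have the two forming bonds come? C4-C3 has covered 26% of the way to its product bond order, and N2-C5 has covered 17% of the way to its product bond order. On average the two forming bonds stand at 21% of their change in bond order. That leaves the place of the saddle point along the path. The blind forecast that the transition state would be early holds: the transition state is early.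

Last comes the energy, the part a chemist reads for what the step costs and what it pays. Unless something else is named, barriers are counted from the separated molecules and given in electronic energy, in the gas phase, at ωB97M-V/def2-TZVP//B3LYP-D3(BJ)/def2-SVP. Over the whole step the calculation gives a reaction energy of -69.5 kcal/mol at ωB97M-V/def2-TZVP//B3LYP-D3(BJ)/def2-SVP in the gas phase, in electronic energy, between the separate, relaxed molecules of the two sides. The climb to the transition state comes out as a 5.7 kcal/mol barrier at ωB97M-V/def2-TZVP//B3LYP-D3(BJ)/def2-SVP in the gas phase, in electronic energy, above the separated molecules. The blind forecast of 12.0 kcal/mol for the barrier in electronic energy above the separated molecules at ωB97M-V/def2-TZVP//B3LYP-D3(BJ)/def2-SVP in the gas phase came out 6.3 kcal/mol too high.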